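`CC(C)[C:4]1=[C:5](C(F)(F)F)[CH2:8][N:2]=[N:3][CH2:6]1>>CC(C)[C:4]([C:5](C(F)(F)F)=[CH2:8])=[CH2:6].[N:2]#[N:3]`

`Fc1ccc([C:4]2=[C:5](C(F)(F)F)[CH2:8][N:2]=[N:3][CH2:6]2)cc1>>Fc1ccc([C:4]([C:5](C(F)(F)F)=[CH2:8])=[CH2:6])cc1.[N:2]#[N:3]`

One class holds both reactions shown: taken from left to right as drawn, either one is a retro-Diels-Alder loss of dinitrogen from a 3,6-dihydropyridazine to a diene.

Common to both left-hand sides is a six-membered ring of the atoms C4, C5, C8, N2, N3 and C6, with a double bond between N2 and N3, a double bond between C4 and C5, and a trifluoromethyl group on C5. C8 and C6 are methylene carbons, each bonded to one ring nitrogen. Each left-hand side is one molecule; each right-hand side is two molecules, a diene and dinitrogen. In the isopropyl member and in the 4-fluorophenyl member alike, C8-N2 and C6-N3 break, and the ring is open on the right-hand side. N3-N2 rises to a triple bond, C8-C5 rises to a double bond, C4-C6 rises to a double bond, and C5-C4 drops to a single bond. The four carbons of the diene form the chain C8, C5, C4, C6. The one group that is changed stands on C4 on each side: an isopropyl group in the isopropyl member, a 4-fluorophenyl group in the 4-fluorophenyl member. C4 is itself an atom whose bonds change, in C4-C6 and C5-C4, and it stands next to C6, an atom of a bond that breaks.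

Either member's reaction energy is a difference between the separate, relaxed molecules of the two sides: right-hand side less left-hand side; a difference of 1.0 kcal/mol or less is too close to call; above that, the lower reaction energy is the more negative or less positive one; the four numbers rest on the structures optimised at B3LYP-D3(BJ)/def2-SVP; the reaction energies compared are electronic ones, for the gas phase. At B3LYP/def2-SVP the isopropyl member shows a reaction energy of -31.7 kcal/mol, the 4-fluorophenyl member one of -33.2 kcal/mol; the difference comes to 1.5 kcal/mol, and the lower value belongs to the 4-fluorophenyl member. Taken at B3LYP-D3(BJ)/def2-SVP, the reaction energy is -27.9 kcal/mol in the isopropyl member's case and -29.4 kcal/mol in the 4-fluorophenyl member's; the difference comes to 1.5 kcal/mol, and the lower value belongs to the 4-fluorophenyl member. The 4-fluorophenyl member's reaction energy less the isopropyl member's equals the energy of an exchange on paper, in which the 4-fluorophenyl member's reaction runs forwards and the isopropyl member's backwards. On going from B3LYP/def2-SVP to B3LYP-D3(BJ)/def2-SVP the reaction energy of the isopropyl member shifts by +3.8 kcal/mol, the one of the 4-fluorophenyl member by +3.8 kcal/mol; the difference is -1.5 kcal/mol both times: unchanged to the tenth. In this class, where 315 pairs of 253 reactions are counted, signs aside, the median is 4.3 kcal/mol for a reaction energy's shift and 0.4 kcal/mol for a difference's change, and 0.9 kcal/mol bounds the change in eight pairs out of ten; ranking is possible at B3LYP/def2-SVP for 237 pairs: at B3LYP-D3(BJ)/def2-SVP the ranking comes out the same in 217, opposite in none, too close to call in 20; the pairs counted for the class include this pair. In the case of one more pair from this class, take the difference as it stands at B3LYP/def2-SVP and use that value at B3LYP-D3(BJ)/def2-SVP: eight pairs out of ten stay within 0.9 kcal/mol; the ranking is kept in 217 of 237 ranked pairs; for a single reaction energy the median shift is 4.3 kcal/mol: at least twice a difference's 0.4 kcal/mol; the 0.9 kcal/mol reflects how the differences scatter, not how accurate either level is. In this pair the difference is the same to the tenth at both settings, within the rule's 0.9 kcal/mol; and the 4-fluorophenyl member keeps the lower reaction energy from B3LYP/def2-SVP to B3LYP-D3(BJ)/def2-SVP.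

How often such an estimate holds was counted on some computed cases of the class; for further cases it may hold less often.

B3LYP-D3(BJ)/def2-SVP puts the reaction energies too high: on the same geometries ωB97M-V/def2-TZVP gives -34.4 kcal/mol for the isopropyl member and -36.0 kcal/mol for the 4-fluorophenyl member.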